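I start from the drawing: `COC(=O)C[N+:1]([BH3-:6])=[C:3](C)C>>COC(=O)C[N:1]([BH2:6])[CH:3](C)C`. On the left N1 carries a positive formal charge and B6 a negative one. N1 has three neighbours: B6, C3 through a double bond, and a methylene group that leads on to the methyl ester. C3 bears two methyl groups. B6 bears three hydrogens, and H6 is one of them. On the right N1 and B6 are drawn with no formal charge, and C3 holds the former H6, its two methyl groups and N1.

As drawn, from left to right, this step is a hydride shift from boron to carbon in the Lewis adduct of a borane and an imine. The step starts from the Lewis adduct of the borane and the imine, and the B-N bond stays; the saddle point and the path are computed here for that adduct alone, in the gas phase.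

Now I write down the bond changes. H6-C3 forms. B6-H6 breaks. C3-N1 drops to a single bond. B6 and C3 are both neighbours of N1, so the hydrogen crosses from one neighbour of that nitrogen to the other. That leaves me with questions. How far apart are H6 and C3 at the saddle point? How much of each bond change has happened there? What do the bonds at N1 look like at that point? Where does the charge sit on the way? How high is the climb, and where does it end?

I begin with distances. The path opens with a B6-H6 distance of 1.21 Å at the reactant end of the path and closes with an H6-C3 distance of 1.10 Å at the product end of the path. Between those ends, the optimised structure has H6-C3 at 1.90 Å and B6-H6 at 1.26 Å at the transition state.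

Next I need bond orders. The bond orders are of Wiberg's kind, in the IAO basis and the charges are IAO charges, at B3LYP-D3(BJ)/def2-SVP. The two bonds that H6 is involved in show a bond order of 0.12 for H6-C3 at the transition state and a bond order of 0.78 for B6-H6. Expressed as progress, H6-C3 stands at 12% of its change in bond order, and B6-H6 stands at 20% of its change in bond order. On average the two forming and breaking bonds stand at 16% of their change in bond order. I can now place the saddle point on the path: this is an early transition state. At N1, the same structure has a bond order of 1.35 for C3-N1 at the transition state and a bond order of 0.69 for B6-N1.

Now the charges, atom by atom. H6 starts with a charge of -0.04 e on H6 at the reactant end of the path and reaches a charge of 0.01 e on H6 at the transition state. B6 starts with a charge of -0.37 e on B6 at the reactant end of the path and reaches a charge of -0.28 e on B6 at the transition state. C3 starts with a charge of 0.23 e on C3 at the reactant end of the path and reaches a charge of 0.31 e on C3 at the transition state.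

That leaves the energies. The level is PBE0-D3(BJ)/def2-TZVP//B3LYP-D3(BJ)/def2-SVP in the gas phase, the energies are given in electronic energy and a barrier is counted from the reactant at its lowest located minimum, unless something else is named. The climb comes out as a barrier of 23.6 kcal/mol at PBE0-D3(BJ)/def2-TZVP//B3LYP-D3(BJ)/def2-SVP in the gas phase, in electronic energy, above the reactant at its lowest located minimum. I check the shape of the route: the path has a single stage. The calculation closes the step with a -22.3 kcal/mol reaction energy at PBE0-D3(BJ)/def2-TZVP//B3LYP-D3(BJ)/def2-SVP in the gas phase, in electronic energy, between the reactant and the product, each at its lowest located minimum.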